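`O=c1o[cH:7][cH:8][cH:2][c:1]1Cl.[CH:6]#[CH:3]>>O=C1O[C@@H:7]2[CH:8]=[CH:2][C@@:1]1(Cl)[CH:6]=[CH:3]2`

`C[Si](C)(C)[c:1]1c(=O)o[cH:7][cH:8][cH:2]1.[CH:6]#[CH:3]>>C[Si](C)(C)[C@:1]12C(=O)O[C@H:7]([CH:8]=[CH:2]1)[CH:3]=[CH:6]2`

The pair shown is made of two reactions of a single class: from left to right as drawn, a Diels-Alder reaction of a 2-pyrone with an alkyne each time.

Same in the chloro member and the trimethylsilyl member: the alkyne on the left-hand side, with C6 and C3 as its two carbons, and the six-membered pyrone ring, whose carbons C1, C2, C8 and C7 are the ones to watch. On the left-hand side of each member stand these two molecules; on the right-hand side stands one bridged bicyclic lactone. C1 and C7 are its bridgeheads, joined by three two-atom bridges: the lactone unit, C2-C8 and C6-C3.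

The right-hand side has two bonds that the left-hand side does not: C1-C6 forms and C7-C3 forms. No bond is gone outright. C6-C3, triple on the left-hand side, drops to a double bond. C1-C2 and C8-C7, ring bonds of the pyrone, each drop to a single bond, and C2-C8 rises to a double bond.

The one group changed is the substituent on C1: the chloro group in the chloro member, the trimethylsilyl group, attached through silicon, in the trimethylsilyl member. On the left-hand side it sits on C1, a ring carbon whose bonds change. On the right-hand side it sits on the same atom, now the bridgehead that carries the new bond C1-C6.

Two reaction energies within 1.0 kcal/mol of each other are too close to call; otherwise the more negative one is named as the lower; the level B3LYP-D3(BJ)/def2-SVP and the gas phase are common to the four reaction energies; structures are not part of the comparison: reactants and products are those of B3LYP-D3(BJ)/def2-SVP, and so are the harmonic frequencies; a reaction energy is, for both members, the difference between the separate, relaxed molecules of the two sides, left-hand side subtracted from right-hand side; free energy is meant at 298.15 K, with each molecule as an ideal gas at 1 atm; a product that is one molecule has less free motion than the two reactants had, and only the free energy counts that loss of entropy.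

In electronic energy the chloro member shows a reaction energy of -36.8 kcal/mol, the trimethylsilyl member one of -34.8 kcal/mol, so that the chloro member lies 2.0 kcal/mol lower.

The reaction energies in free energy are -21.0 kcal/mol (the chloro member) and -18.9 kcal/mol (the trimethylsilyl member): a difference of 2.1 kcal/mol, and the chloro member lies lower.

The trimethylsilyl member's reaction energy less the chloro member's equals the energy of an exchange on paper, in which the trimethylsilyl member's reaction runs forwards and the chloro member's backwards.

The chloro member's reaction energy shifts by +15.8 kcal/mol between electronic energy and free energy; the trimethylsilyl member's shifts by +15.9 kcal/mol; the difference reads +2.0 kcal/mol in electronic energy and +2.1 kcal/mol in free energy and so changes by 0.1 kcal/mol.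

Within the class (533 counted pairs from 315 reactions), one reaction energy shifts by 17.9 kcal/mol and a pair's difference by 0.6 kcal/mol (median sizes); in eight pairs out of ten the difference changes by 1.9 kcal/mol at most; for the 414 pairs that can be ranked in electronic energy, the ranking in free energy is the same in 359, reversed in 2 and too close to call in 53; that count includes this pair.

For one more pair from the class, carry the difference in electronic energy over unchanged; eight times out of ten the difference in free energy lies within 1.9 kcal/mol of that; of the 414 ranked pairs the ranking survives in 359; single reaction energies are shifted at least twice as much, 17.9 kcal/mol against 0.6 kcal/mol in the median; the 1.9 kcal/mol reflects how the differences scatter, not how accurate the harmonic treatment is.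

This pair: a change of 0.1 kcal/mol in the difference, within the 1.9 kcal/mol that covers eight pairs in ten; in electronic energy as in free energy, the lower reaction energy belongs to the chloro member.

How often such an estimate holds was counted on some computed cases of the class; for further cases it may hold less often.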